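The question is how high the barrier of the step `C[C:9]#[CH:5].COc1ccc([S:4][OH:6])cc1>>COc1ccc([S@@:4](/[CH:5]=[CH:9]/C)=[O:6])cc1` lies, how far it depends on the kind of calculation, and what to allow for on a next step of its class. In `[CH:5]#[C:9]C`, propyne, the terminal carbon C5 bears one hydrogen and the inner carbon C9 bears the methyl group. In `COc1ccc([S:4][OH:6])cc1`, the sulfur S4 carries the oxygen O6 and an aryl ring with a methoxy group para to sulfur, and O6 bears the hydrogen H6. The step drawn here, read from left to right, is a syn addition of a sulfenic acid to an alkyne over five centres, giving the vinyl sulfoxide. Two bonds form and one breaks: C9-H6 forms, C5-S4 forms, and O6-H6 breaks. The triple bond C9-C5 becomes a double bond, and the sulfur-oxygen bond, single in the acid, is drawn double. In the product `C/[CH:9]=[CH:5]/[S@@:4](=[O:6])c1ccc(OC)cc1`, C5 now bears S4 and C9 now bears the former H6, and the methyl group and the sulfur stand trans across the new double bond. Gas phase, electronic energies, barriers from the separated molecules; the geometries come from B3LYP-D3(BJ)/def2-SVP. The barrier of this step: 17.5 kcal/mol at M06-2X/def2-TZVP; 16.6 kcal/mol at ωB97M-V/def2-TZVP; the move, -0.9 kcal/mol. In its class the 338 steps computed alike have a median move of -0.6 kcal/mol; between -1.1 kcal/mol and -0.3 kcal/mol fall eight of ten moves: this step lies inside that span. For a next step of this class computed alike, add the class's median to its barrier at M06-2X/def2-TZVP and allow 0.5 kcal/mol either way for the barrier at ωB97M-V/def2-TZVP: eight of ten or more of the counted steps lay inside. With no median added, this step's two barriers, 17.5 kcal/mol and 16.6 kcal/mol, are 0.9 kcal/mol apart; counting the median in, the sum is 16.9 kcal/mol, the distance 0.3 kcal/mol: within the allowance. This step is one of the 338 steps counted.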